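How far along its path does the saddle point lie in `COC(=O)[C:8]1=[C:3](COC(C)=O)[CH2:7][N:6]=[N:4][CH2:9]1>>COC(=O)[C:8]([C:3](COC(C)=O)=[CH2:7])=[CH2:9].[N:6]#[N:4]`, and does this step go with its class? The answer starts from the groups drawn on and next to the reacting atoms. C8 bears a methyl ester group, attached through the carbonyl carbon of the ester. C3 bears an acetoxymethyl group, a methylene carbon that carries the oxygen of an acetate. C3 and C8 are joined to each other by the double bond of the ring. C7 is a methylene carbon next to C3, and C9 is a methylene carbon next to C8; each carries two hydrogens and no other substituent. N4 and N6 carry no substituent and are joined by a double bond, with N6 bonded to C7 and N4 bonded to C9. Going round the ring, the atoms run C8, C3, C7, N6, N4, C9 and back to C8. The ring has six members, four carbons and two nitrogens.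

As drawn, from left to right, this step is a retro-Diels-Alder loss of dinitrogen from a 3,6-dihydropyridazine to a diene.

Two bonds break in this step: C7-N6 and C9-N4. Each joins a methylene carbon of the ring to a nitrogen, and the ring opens as they go. The two bonds differ in position: C7 stands next to the carbon with the acetoxymethyl group, C9 next to the carbon with the ester group. The remaining changes are changes of order between atoms that are already bonded. N4-N6 rises to a triple bond, and the two nitrogens leave as dinitrogen, `N#N`. C7-C3 rises to a double bond. C8-C9 rises to a double bond. C3-C8 drops to a single bond. One molecule goes in and two come out. The carbon product is the diene `[CH2:7]=[C:3](COC(C)=O)[C:8](=[CH2:9])C(=O)OC`, with C7 and C9 as its two methylene ends. The ester group stays on C8 and the acetoxymethyl group stays on C3, so in the diene both groups stand on the two inner carbons, one on each.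

A bond's progress is the share made of its change in Wiberg bond order from end to end of the path; the energies, electronic, in the gas phase, at B3LYP-D3(BJ)/def2-SVP, count from the minimum at the reactant end of the path. The barrier comes to 8.7 kcal/mol, the reaction energy to -31.2 kcal/mol. At the saddle point C7-N6 measures 1.90 Å (bond order 0.53) and C9-N4 measures 1.77 Å (bond order 0.62). There the two breaking bonds have come 39% of their way on the mean; in its class, 274 steps computed alike, the median is 38% and eight of ten lie between 35% and 41%: this step lies inside that span. Up to a reaction energy of -31.5 kcal/mol, their median, these steps make up the more downhill half, with saddle points at a median of 38%; the other half at 39%: within a point of each other: in this class the two halves do not part; this step is of the less downhill half. Taken class by class, 87 classes computed alike: the classes' saddle points lie at a median of 27% in the third with the most downhill median reaction energies (-107.9 kcal/mol to -31.5 kcal/mol), 39% in the middle third, 51% in the third at the uphill end (-9.5 kcal/mol to +39.7 kcal/mol); this step's class, at -31.5 kcal/mol, belongs to the first third; for related steps textbooks know this direction, the more downhill the earlier the saddle point, as the Hammond postulate. Eight of ten or more of the steps of this step's class keep within 3 points of its median; allow for as much on a next step of the class. On the same geometries the more reliable ωB97M-V/def2-TZVP gives this step a reaction energy of -36.8 kcal/mol. At ωB97M-V/def2-TZVP the median reaction energy for this step's class would be about -36 kcal/mol in place of -31.5 kcal/mol.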